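Which groups sit on the reacting atoms of `C/[N+:7]([O-:8])=[CH:3]/C1CC1.CO[CH:2]=[CH2:5]>>CO[C@@H:2]1[O:8][N:7](C)[C@@H:3](C2CC2)[CH2:5]1`? C3 bears a cyclopropyl group and is doubly bonded to N7, and N7 bears a methyl group and O8. On the other partner, C2 bears a methoxy group and C5 is a methylene end.

The step drawn here, read from left to right, is a 1,3-dipolar cycloaddition of a nitrone to an alkene.

What has to change? C3-C5 and O8-C2 form, while C3-N7 and C5-C2 each drop to a single bond. The saddle point at issue is the endo one, its reacting atoms forming a ring of five.

What could one reasonably look for before any number arrives? The forecaster reasoned that the nitrone would be a stabilised dipole, and that even a well matched partner would still have to pay an activation energy. It also expected the chosen functional to give a compact barrier. The forecaster reasoned that trading the two pi systems for two new single bonds would release energy on the electronic surface, and that the weak nitrogen-oxygen bond of the product would temper that gain.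

So how high is the climb? A height means nothing until its terms are fixed: what follows is electronic energy at ωB97M-V/def2-TZVP on geometries from B3LYP-D3(BJ)/def2-SVP in the gas phase, with each barrier counted from the separated molecules, wherever nothing else is named. On those terms the calculation finds a barrier that comes to 13.7 kcal/mol in electronic energy above the separated molecules at ωB97M-V/def2-TZVP//B3LYP-D3(BJ)/def2-SVP in the gas phase. The blind forecast of 11.5 kcal/mol for the barrier in electronic energy above the separated molecules at ωB97M-V/def2-TZVP//B3LYP-D3(BJ)/def2-SVP in the gas phase lies 2.2 kcal/mol under the calculated value.

Is the separated pair the one possible starting point? The two partners also form a complex at the reactant end of the path. The same saddle point shows a barrier that comes to 19.2 kcal/mol in electronic energy above the complex of the two partners at ωB97M-V/def2-TZVP//B3LYP-D3(BJ)/def2-SVP in the gas phase. How far apart do the two zeros lie? Counted from the complex of the two partners the barrier in electronic energy at B3LYP-D3(BJ)/def2-SVP in the gas phase is 7.9 kcal/mol higher than counted from the separated molecules. Keep basis-set superposition in mind: with a double-zeta basis, partners that sit close use each other's basis functions, so the complex and the saddle point both come out a few kcal/mol too low relative to the separated molecules.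

Does the height hang on the method? To test that, hold the structures still and change the method alone. One set of structures, the saddle point and the minima on both sides as optimised at B3LYP-D3(BJ)/def2-SVP, gives a barrier in electronic energy above the separated molecules in the gas phase of 8.0 kcal/mol at B3LYP-D3(BJ)/def2-SVP, 15.8 kcal/mol at B3LYP/6-31G(d), 15.3 kcal/mol at M06-2X/def2-TZVP, 14.0 kcal/mol at ωB97X-D/6-311+G(d,p) and 13.7 kcal/mol at ωB97M-V/def2-TZVP. What does each change amount to, step by step? Start with one comparison: set against B3LYP-D3(BJ)/def2-SVP, B3LYP/6-31G(d)//B3LYP-D3(BJ)/def2-SVP raises the barrier, counted from the separated molecules, by 7.8 kcal/mol; both barriers are in electronic energy in the gas phase. In the same way, set against B3LYP-D3(BJ)/def2-SVP, M06-2X/def2-TZVP//B3LYP-D3(BJ)/def2-SVP raises the barrier, counted from the separated molecules, by 7.3 kcal/mol; both barriers are in electronic energy in the gas phase. And a third: set against B3LYP-D3(BJ)/def2-SVP, ωB97X-D/6-311+G(d,p)//B3LYP-D3(BJ)/def2-SVP raises the barrier, counted from the separated molecules, by 6.0 kcal/mol; both barriers are in electronic energy in the gas phase.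

What happens once a continuum surrounds the molecules? For one medium, the barrier, counted from the separated molecules, rises by 2.3 kcal/mol on the way from the gas phase into a conductor-like polarizable continuum model of toluene, at B3LYP-D3(BJ)/def2-SVP, in electronic energy, and the barrier, counted from the separated molecules, rises by 2.4 kcal/mol on the way from the gas phase into the SMD (solvation model based on density) continuum model of toluene, at B3LYP-D3(BJ)/def2-SVP, in electronic energy. For the other, the barrier, counted from the separated molecules, rises by 4.2 kcal/mol on the way from the gas phase into a conductor-like polarizable continuum model of acetonitrile, at B3LYP-D3(BJ)/def2-SVP, in electronic energy, and the barrier, counted from the separated molecules, rises by 3.8 kcal/mol on the way from the gas phase into the SMD (solvation model based on density) continuum model of acetonitrile, at B3LYP-D3(BJ)/def2-SVP, in electronic energy.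

Where, finally, does the step lead? The path delivers a reaction energy of -30.9 kcal/mol in electronic energy between the minima at the two ends of the path at ωB97M-V/def2-TZVP//B3LYP-D3(BJ)/def2-SVP in the gas phase. The same minima give a reaction energy of -24.0 kcal/mol in electronic energy between the minima at the two ends of the path at B3LYP-D3(BJ)/def2-SVP in the gas phase. A second count yields a reaction energy of -37.3 kcal/mol in electronic energy between the separate, relaxed molecules of the two sides at ωB97M-V/def2-TZVP//B3LYP-D3(BJ)/def2-SVP in the gas phase. The blind forecast of -30.0 kcal/mol for the reaction energy in electronic energy between the separate, relaxed molecules of the two sides at ωB97M-V/def2-TZVP//B3LYP-D3(BJ)/def2-SVP in the gas phase lies 7.3 kcal/mol over the calculated value.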